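How does my ether get to its aldehyde, through a chair or through a boat, and what does each path look like at its transition state?

Let us begin with what the drawing tells us, before any calculation. The ether is `N#CC/[CH:5]=[CH:4]/[O:7][CH2:8][CH:9]=[CH2:3]`. O7 sits in the middle of the chain and has two carbon neighbours. On one side stands C4, which carries one hydrogen and is doubly bonded to C5. On the other side stands C8, a methylene group, joined to C9, and C9 is doubly bonded to C3, a methylene end. So O7 links a vinyl part to an allyl part. The one substituent on these six atoms sits on C5: a cyanomethyl group, which is a methylene carrying the cyano group, drawn trans to O7 across the C5-C4 double bond.

Now count what has to happen to reach `[CH2:8]=[CH:9][CH2:3][C@H:5]([CH:4]=[O:7])CC#N`, the aldehyde in which C5 bears the cyanomethyl group, the aldehyde carbon C4 and the allyl chain. The whole change is `N#CC/[CH:5]=[CH:4]/[O:7][CH2:8][CH:9]=[CH2:3]>>N#CC[C@H:5]([CH2:3][CH:9]=[CH2:8])[CH:4]=[O:7]`. C5-C3 forms, a new carbon-carbon bond. O7-C8 breaks. C4-O7 rises to a double bond and C8-C9 rises to a double bond, whereas C5-C4 drops to a single bond and C9-C3 drops to a single bond.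

Here is the fork. Both paths make and break exactly these bonds, so the bonds do not tell them apart. The paths go by their shape: in each, the reacting atoms C5, C4, O7, C8, C9 and C3 form a ring of six atoms, and this ring is a boat on one path and a chair on the other.

What would one expect from the structures alone? The forecaster reasoned that the chair would keep the two partial pi systems staggered and would keep eclipsing interactions small. It reasoned that the boat would set the allyl fragment directly over the vinyl fragment and would bring C9 and C4 into an eclipsed relationship. That arrangement should cost energy through torsion and poorer orbital overlap. The forecaster thought that the cyanomethyl group would leave the preference for the chair unchanged. It expected an added penalty in the boat, with that group forced closer to the allyl fragment. The forecaster expected that the chair barrier would lie clearly below the boat barrier, by the margin typical of simple open-chain substrates.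

What follows is electronic energy at ωB97M-V/def2-TZVP on geometries from B3LYP-D3(BJ)/def2-SVP in the gas phase wherever nothing else is named, with each barrier counted from the reactant at its lowest located minimum. The calculation speaks to the order of the two barriers: the blind forecast that the chair path would have the lower barrier holds: the barrier in electronic energy above the reactant at its lowest located minimum at ωB97M-V/def2-TZVP//B3LYP-D3(BJ)/def2-SVP in the gas phase on the boat path, 36.8 kcal/mol, is higher than that on the chair path, 32.3 kcal/mol. As for the size of the gap, the blind forecast of 6.0 kcal/mol for the gap by which the chair path would lie below the other, both barriers taken in electronic energy above the reactant at its lowest located minimum at ωB97M-V/def2-TZVP//B3LYP-D3(BJ)/def2-SVP in the gas phase, came out 1.5 kcal/mol too large, which counts as a hit.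

The chair path is favoured over the boat path, of the paths computed, and the barrier in electronic energy above the reactant at its lowest located minimum at ωB97M-V/def2-TZVP//B3LYP-D3(BJ)/def2-SVP in the gas phase of the boat path lies 4.5 kcal/mol above that of the chair path.

The two paths share one ether and one aldehyde as drawn. What about the energy of the whole change? The reaction energy in electronic energy between the separate, relaxed molecules of the two sides at ωB97M-V/def2-TZVP//B3LYP-D3(BJ)/def2-SVP in the gas phase on the chair path, -19.0 kcal/mol, and that on the boat path, -19.0 kcal/mol, are about the same.

Let us go back to the transition states, where the ring of six atoms stands. Bond orders are Wiberg bond orders in the IAO basis, at B3LYP-D3(BJ)/def2-SVP. In the computed structures, the transition state is central in both paths. Begin with what the two shapes have in common: the two paths are about the same in the mean share of their change in bond order that the two forming and breaking bonds have made and the share of its change in bond order that C5-C3 has made, all at the transition state.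

What differs is the bond being lost. Start with the boat, where O7-C8 is further along than C5-C3 at the boat transition state. Turn to the chair, where O7-C8 is further along than C5-C3 at the chair transition state. Here the two shapes part: the share of its change in bond order that O7-C8 has made at the boat transition state, 63%, is larger than that at the chair transition state, 54%.

One further number describes each saddle point, its synchronicity. The synchronicity at the boat transition state, 0.63, is smaller than that at the chair transition state, 0.74.

Finally, the same two barriers can be read on the level that supplied the geometries: the barrier in electronic energy above the reactant at its lowest located minimum at B3LYP-D3(BJ)/def2-SVP in the gas phase on the chair path, 27.4 kcal/mol, is lower than that on the boat path, 30.6 kcal/mol.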